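Question: for the cycloaddition `C1CC1[N+:4](=[CH2:6])[O-:7].C1[CH:9]=[CH:1]1>>C1CC1[N:4]1[CH2:6][C@H:9]2C[C@H:1]2[O:7]1`, what numbers can be quoted as the barrier of its one saddle point, and how do they differ with the kind of energy?

Answer. Start from the structures as drawn. In `C1CC1[N+:4](=[CH2:6])[O-:7]` the nitrogen N4 carries a formal positive charge and three neighbours: a cyclopropyl ring, the terminal methylene carbon C6 through a double bond, and the oxygen O7, which carries the formal negative charge. In `C1[CH:9]=[CH:1]1` the two alkene carbons C9 and C1 are tied to each other through a single methylene group, so the double bond lies inside a three-membered ring. The product `C1CC1[N:4]1[CH2:6][C@H:9]2C[C@H:1]2[O:7]1` shows what must happen. C6-C9 forms and O7-C1 forms. C6-N4 drops to a single bond, and C9-C1 drops to a single bond that is shared between the old three-membered ring and the new five-membered one. At the transition state the reacting atoms form a ring of five atoms, and its shape is exo.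

How high does this saddle point lie, and by which measure? A convention comes before any energy: barriers are counted from the separated molecules; unless something else is named they are given in electronic energy, in the gas phase, at ωB97M-V/def2-TZVP//B3LYP-D3(BJ)/def2-SVP. On that footing the calculation finds a barrier in electronic energy above the separated molecules at ωB97M-V/def2-TZVP//B3LYP-D3(BJ)/def2-SVP in the gas phase that comes to 5.6 kcal/mol.

What does each thermal term do to this value? Taking the terms in turn, going from electronic energy to electronic energy with zero-point energy at B3LYP-D3(BJ)/def2-SVP in the gas phase raises the barrier, counted from the separated molecules, by 1.4 kcal/mol. The result is a barrier in electronic energy with zero-point energy above the separated molecules at ωB97M-V/def2-TZVP//B3LYP-D3(BJ)/def2-SVP in the gas phase that comes to 7.0 kcal/mol. For the next kind, going from electronic energy to enthalpy at B3LYP-D3(BJ)/def2-SVP in the gas phase moves the barrier, counted from the separated molecules, by 0.7 kcal/mol, which counts as about the same. The computed value is a barrier in enthalpy above the separated molecules at ωB97M-V/def2-TZVP//B3LYP-D3(BJ)/def2-SVP in the gas phase that comes to 6.3 kcal/mol.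

Then comes the step to free energy, where two molecules become one saddle point: going from electronic energy to free energy (harmonic, 1 atm) at B3LYP-D3(BJ)/def2-SVP in the gas phase raises the barrier, counted from the separated molecules, by 13.1 kcal/mol. The saddle point then has a barrier in free energy (harmonic, 1 atm) above the separated molecules at ωB97M-V/def2-TZVP//B3LYP-D3(BJ)/def2-SVP in the gas phase that comes to 18.7 kcal/mol.

How are the softest vibrations handled? In the treatment after Grimme, the entropy of each vibration is placed between that of a harmonic oscillator and that of a free rotor, moving toward the rotor as the vibration gets softer, while zero-point energy and enthalpy stay harmonic. With this treatment the calculation yields a barrier in free energy (low modes after Grimme, 1 atm) above the separated molecules at ωB97M-V/def2-TZVP//B3LYP-D3(BJ)/def2-SVP in the gas phase that comes to 19.0 kcal/mol.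

Which standard state is meant? With the harmonic treatment, the other standard state leads to a barrier in free energy (harmonic, 1 M) above the separated molecules at ωB97M-V/def2-TZVP//B3LYP-D3(BJ)/def2-SVP in the gas phase that comes to 16.8 kcal/mol. With both choices changed, the same saddle point has a barrier in free energy (low modes after Grimme, 1 M) above the separated molecules at ωB97M-V/def2-TZVP//B3LYP-D3(BJ)/def2-SVP in the gas phase that comes to 17.1 kcal/mol.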